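How far does the barrier of the step below differ from one level of theory to another?

In `COC(=O)[N:1]=[N+:8]=[N-:6].CCOC(=O)C[C:9]#[CH:7]>>CCOC(=O)C[c:9]1[n:6][n:8][n:1](C(=O)OC)[cH:7]1`, the azide carries a methoxycarbonyl group on N1, while N6 at the other end of the chain bears no substituent. N8 in the middle holds the formal positive charge and N6 the formal negative charge. The alkyne has a hydrogen on C7, and on C9 a methylene group that links it to an ethyl ester group. Reading the two sides, N1 bonds to C7 and N6 bonds to C9, so two bonds form. The product has a five-membered ring made of N1, N8, N6, C9 and C7. In that ring, N1 keeps the methoxycarbonyl group, C7 keeps its hydrogen and C9 keeps the methylene group with the ester. The step drawn here, read from left to right, is a 1,3-dipolar cycloaddition of an azide to an alkyne.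

The saddle point of this step and the minima on both sides were optimised at B3LYP-D3(BJ)/def2-SVP, the geometry's own level. M06-2X/6-31G(d) and M06-2X/def2-TZVP enter as single points on those geometries. Two questions are open. What does going from the geometry's own level to M06-2X/6-31G(d) do to the barrier? And what does going to M06-2X/def2-TZVP do?

Energies are given in electronic energy at B3LYP-D3(BJ)/def2-SVP in the gas phase and a barrier is counted from the separated molecules, unless something else is named. For this azide and this alkyne, the calculation finds that with B3LYP-D3(BJ)/def2-SVP as the reference, M06-2X/6-31G(d)//B3LYP-D3(BJ)/def2-SVP gives a barrier, counted from the separated molecules, that is 5.2 kcal/mol higher, in electronic energy in the gas phase. In the second single point, with B3LYP-D3(BJ)/def2-SVP as the reference, M06-2X/def2-TZVP//B3LYP-D3(BJ)/def2-SVP gives a barrier, counted from the separated molecules, that is 10.2 kcal/mol higher, in electronic energy in the gas phase.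

How high, then, are the barriers themselves? For this one saddle point, with the saddle point and the minima on both sides kept as optimised at B3LYP-D3(BJ)/def2-SVP, the barrier in electronic energy above the separated molecules in the gas phase comes to 13.1 kcal/mol at B3LYP-D3(BJ)/def2-SVP, 18.3 kcal/mol at M06-2X/6-31G(d) and 23.3 kcal/mol at M06-2X/def2-TZVP.

What remains is the other end of the step, the energy between the separate azide and alkyne and the separate ring product. At the start of the same series of levels, the step has a -71.0 kcal/mol reaction energy at B3LYP-D3(BJ)/def2-SVP in the gas phase, in electronic energy, between the separate, relaxed molecules of the two sides. Next comes a -75.6 kcal/mol reaction energy at M06-2X/6-31G(d)//B3LYP-D3(BJ)/def2-SVP in the gas phase, in electronic energy, between the separate, relaxed molecules of the two sides. The series closes with a -66.3 kcal/mol reaction energy at M06-2X/def2-TZVP//B3LYP-D3(BJ)/def2-SVP in the gas phase, in electronic energy, between the separate, relaxed molecules of the two sides.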